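`CN(C)C(=O)[CH2:7][C:9](C)(C)[Se@:5](C)=[O:6]`

Note to self, selenium step. Begin with the drawing. C9 carries two methyl groups and Se5; Se5 carries its own methyl group and the oxygen O6. Next door, C7 carries the dimethylamide group and the hydrogen H7. The reaction as drawn is `CN(C)C(=O)[CH2:7][C:9](C)(C)[Se@:5](C)=[O:6]>>CN(C)C(=O)[CH:7]=[C:9](C)C.C[Se:5][OH:6]`.

The step drawn here, read from left to right, is a selenoxide syn elimination.

Comparing the two sides, H7 leaves C7 and ends up on O6, so H7-O6 forms and H7-C7 breaks. Se5 leaves C9, so C9-Se5 breaks as well, C7-C9 rises to a double bond, and Se5-O6 drops to a single bond. Two molecules stand on the right: `C[C:9](C)=[CH:7]C(=O)N(C)C`, which keeps the dimethylamide group on C7 and the two methyl groups on C9, and `C[Se:5][OH:6]`, which holds Se5, O6 and H7. What is open is where the top of the path lies and how the changing bonds run against each other along it.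

Two conventions before any numbers. The setting, unless another is named: electronic energy, B3LYP-D3(BJ)/def2-SVP, the gas phase, with a barrier measured from the minimum at the reactant end of the path. The bond orders are of Wiberg's kind, in the IAO basis.

The atoms to watch along the path are H7, O6, C7, C9 and Se5. 1% of the way along the stretch of the path in which the bonds change, the electronic energy at B3LYP-D3(BJ)/def2-SVP in the gas phase lies 2.6 kcal/mol above the minimum at the reactant end of the path; H7-O6 measures 1.86 Å (bond order 0.08), H7-C7 measures 1.12 Å (0.83), C9-Se5 measures 2.15 Å (0.74).

Where does the transition state lie on this stretch? The transition state lies at 33% of the stretch of the path in which the bonds change. The calculation gives the climb to it as a barrier of 11.0 kcal/mol above the minimum at the reactant end of the path, in electronic energy at B3LYP-D3(BJ)/def2-SVP in the gas phase. Beside it stands a barrier of 17.3 kcal/mol above the minimum at the reactant end of the path, in electronic energy at ωB97M-V/def2-TZVP//B3LYP-D3(BJ)/def2-SVP in the gas phase. The optimised structure at the transition state is s-cis: the non-reacting carbonyl group on C7 has its oxygen on the same side of its bond to C7 as the forming double bond C7-C9. The path runs in one stage.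

Do H7-C7 and H7-O6 change together, or one after the other? Along the path H7-C7 and H7-O6 change together. Where along the stretch is each bond half changed? H7-O6 is half changed at 33% of the stretch of the path in which the bonds change, H7-C7 is half changed at 33% of that stretch, and C9-Se5 is half changed at 43% of that stretch. At the transition state itself, how do the bonds stand against each other? At the transition state, H7-C7 and H7-O6 are about equally far along, H7-O6 is further along than C9-Se5 at the transition state, and at the transition state, C9-Se5 is less advanced than H7-C7. How far have the forming and breaking bonds come there? The three forming and breaking bonds have made 43% of their change in bond order at the transition state, on average: by that measure (under 40% early, over 60% late) it is central; where it lies on the way, in per cent of the stretch, is another measure.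

Look at H7-O6 and C9-Se5 once more. 98% of the way along the stretch of the path in which the bonds change, the electronic energy at B3LYP-D3(BJ)/def2-SVP in the gas phase lies 5.9 kcal/mol below the minimum at the reactant end of the path; H7-O6 measures 0.98 Å (bond order 0.81), H7-C7 measures 1.98 Å (0.05), C9-Se5 measures 2.89 Å (0.09).

The point at 98% of that stretch is not the path's end: its energy stands 5.2 kcal/mol above the minimum at the product end of the path. The step has a -11.1 kcal/mol reaction energy between the minima at the two ends of the path, in electronic energy at B3LYP-D3(BJ)/def2-SVP in the gas phase.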